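The bonds to be made and broken in `COc1ccc(/[C:8]([CH3:9])=[CH:3]/[CH:5]=[O:2])cc1>>COc1ccc([C:8](=[CH2:9])/[CH:3]=[CH:5]\[OH:2])cc1` are H9-O2, which forms, and H9-C9, which breaks. As drawn, from left to right, this step is a [1,5] sigmatropic shift of hydrogen from a methyl group, cis to the carbonyl group, to the oxygen of an enone or enal, giving a dienol. The reactant is an enal: C5 is the aldehyde carbon, bearing one hydrogen and a double bond to O2, and a single bond joins it to C3. C3 carries one hydrogen and a double bond to C8. Beyond C3, C8 bears the methyl carbon C9 and a benzene ring, and that ring carries a methoxy group para to C8. H9 is one of the three hydrogens on C9, and the chain that links C9 to O2 runs through C8, C3 and C5. In the product, C9-C8 rises to a double bond, which makes C9 a methylene end with two hydrogens. C3-C5 rises to a double bond, on which C8 and O2 stand cis as drawn. C8-C3 drops to a single bond, and C5-O2 drops to a single bond, with O2 now a hydroxyl oxygen bearing the former H9. Barriers from the reactant at its lowest located minimum, in electronic energy, in the gas phase, on geometries optimised at B3LYP-D3(BJ)/def2-SVP. This step's barrier is 26.5 kcal/mol at B3LYP/def2-SVP and 26.2 kcal/mol at B3LYP-D3(BJ)/def2-SVP: it moves by -0.3 kcal/mol. Computed alike, 225 steps of its class show a median move of -0.3 kcal/mol; between -0.6 kcal/mol and +0.2 kcal/mol fall eight of ten moves: this step lies inside that span. The class's median move is small, -0.3 kcal/mol, so it is the allowance that counts; the barrier at B3LYP-D3(BJ)/def2-SVP of a next step computed alike is estimated by its barrier at B3LYP/def2-SVP with the class's median added, give or take 0.5 kcal/mol: of the steps counted, eight of ten or more bear that out. With no median added, this step's two barriers, 26.5 kcal/mol and 26.2 kcal/mol, are 0.3 kcal/mol apart; after the median is added the sum, 26.2 kcal/mol, stands 0.0 kcal/mol away, within the allowance. This step is itself among the 225 steps counted.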